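`N#C[C:8]1(C#N)[CH2:6][N:9]1c1c(F)c(F)c(F)c(F)c1F>>N#C[C-:8](C#N)[N+:9](c1c(F)c(F)c(F)c(F)c1F)=[CH2:6]`

`N#C[C:8]1(C#N)[CH2:6][N:9]1c1ccccc1>>N#C[C-:8](C#N)[N+:9](c1ccccc1)=[CH2:6]`

Read from left to right, both reactions drawn here are of one class: each is a ring opening of an aziridine to an azomethine ylide.

One group separates the two structures: the substituent on N9 is pentafluorophenyl in the pentafluorophenyl member and phenyl in the phenyl member. Everything else in the drawings is common to both. Each reactant is an aziridine, a three-membered ring of two carbons and one nitrogen. Its ring atoms are C8, C6 and N9. C8 is a quaternary carbon that carries two cyano groups, C6 is an unsubstituted methylene, and N9 carries the aromatic substituent. From reactant to product, the same change takes place in both members. C8-C6 breaks, which opens the ring. N9-C6 rises to a double bond. The varied group stands on N9, an atom next to both ends of the breaking bond, C8 and C6. Within that group, the carbon bonded to N9 bears no fluorine; the five other ring positions carry fluorine in the pentafluorophenyl member and hydrogen in the phenyl member. Each product is an open chain. C6 is its methylene end, double-bonded to N9, which carries a formal positive charge and the varied group. C8, singly bonded to N9, carries a formal negative charge and both cyano groups.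

The zero of both barriers is the reactant at its lowest located minimum; a gap is called only where it is larger than 1.0 kcal/mol; both kinds of energy rest on the geometries computed at B3LYP-D3(BJ)/def2-SVP, and the harmonic frequencies are computed there too; the barriers are given at B3LYP-D3(BJ)/def2-SVP, in the gas phase, all of them; 298.15 K and 1 atm, ideal gas, are the conditions of the free energies. In electronic energy the calculation gives 29.2 kcal/mol for the pentafluorophenyl member and 24.3 kcal/mol for the phenyl member: the two lie 4.9 kcal/mol apart, and the phenyl member has the lower barrier. The pentafluorophenyl member comes to a barrier of 26.9 kcal/mol in free energy, the phenyl member to one of 22.7 kcal/mol: the phenyl member has the lower barrier, by 4.2 kcal/mol. Between electronic energy and free energy the two barriers move by -2.3 kcal/mol (the pentafluorophenyl member) and -1.6 kcal/mol (the phenyl member); the gap, the phenyl member's barrier less the pentafluorophenyl member's, goes from -4.9 kcal/mol to -4.2 kcal/mol: a move of 0.7 kcal/mol. Among 90 counted pairs that 50 reactions of the class form, the sizes of the moves have these medians: 1.6 kcal/mol for a barrier, 0.1 kcal/mol for a gap; for eight of ten gaps the move is 0.2 kcal/mol or less; of the 16 pairs whose gap is called in electronic energy, the order in free energy is the same in 14, the reverse in none and too close to call in 2; this pair is one of those counted. With a further pair of the class in view, take the gap in electronic energy as the estimate of the gap in free energy, usually to within 0.2 kcal/mol; the barriers themselves move at least twice as far: 1.6 kcal/mol in the median against 0.1 kcal/mol; these numbers leave aside how near the harmonic treatment comes to the truth. This pair's gap moves by 0.7 kcal/mol, beyond the allowance of 0.2 kcal/mol; the order of the two holds, with the phenyl member the lower in electronic energy as in free energy.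

How often such an estimate holds was counted on some computed cases of the class; for further cases it may hold less often.

With the geometries unchanged, a better level, ωB97M-V/def2-TZVP, gives electronic barriers of 38.5 kcal/mol for the pentafluorophenyl member and 32.3 kcal/mol for the phenyl member.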